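`FC(F)(F)[C:5]#[N+:8][S-:7].C1C[C:4](=[O:6])C1`

A trifluoromethyl group sits on carbon C5 of the nitrile sulfide, and two ring methylene groups flank the carbonyl carbon C4 of cyclobutanone: `FC(F)(F)[C:5]#[N+:8][S-:7].C1C[C:4](=[O:6])C1>>FC(F)(F)[C:5]1=[N:8][S:7][O:6][C:4]12CCC2`.

As drawn, from left to right, this step is a 1,3-dipolar cycloaddition of a nitrile sulfide to a carbonyl group.

This way round is one of two ways in which these two partners could add; calculation alone does not settle which way such partners take in an experiment.

C5 also holds a triple bond to N8, which carries the formal positive charge; S7, at the end of that chain, carries the formal negative charge. C4 holds a double bond to O6 and stands in a four-membered ring. Two bonds form: C5-C4 joins the two carbons, and S7-O6 joins the sulfur to the carbonyl oxygen. C5-N8 drops to a double bond, and C4-O6 drops to a single bond. The product, `FC(F)(F)[C:5]1=[N:8][S:7][O:6][C:4]12CCC2`, has no formal charges. Its new ring has five atoms: C4, C5, N8, S7 and O6. C4 is the one atom shared by this ring and the four-membered ring, and it ends with four single bonds, to C5, O6 and two methylene carbons.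

Every barrier is taken from the separated molecules; every barrier here is an electronic energy at B3LYP-D3(BJ)/def2-SVP; the geometries are those optimised in the gas phase, and a solvent model enters by single-point energies on them.

In the gas phase this step's barrier is 12.1 kcal/mol; in a conductor-like polarizable continuum model of acetonitrile it is 14.7 kcal/mol: the change of medium shifts the barrier by +2.6 kcal/mol.

With 49 steps of this class counted, the median shift of the barrier is +3.8 kcal/mol; eight of ten lie between +2.1 kcal/mol and +5.4 kcal/mol; this step does not belong to those counted and lies within that span; most steps with a note of their own were left out of such counts, and so was this one.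

Where a further step of this class comes in, the barrier in the gas phase plus 3.8 kcal/mol serves as the estimate of the one in the conductor-like model of acetonitrile, the margin being 1.7 kcal/mol, the farthest that the span runs from its median; no error of a continuum model is in that margin, only the spread of the shift.

With this step's own numbers the rule reads 12.1 kcal/mol plus 3.8 kcal/mol, or 15.9 kcal/mol, beside 14.7 kcal/mol computed in the conductor-like model of acetonitrile, so that 1.2 kcal/mol lies between the two, inside the margin; with nothing added the gap would be 2.6 kcal/mol.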